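The question is how high the barrier of this step stands, how long its two forming bonds are at the transition state, and what that transition state looks like. The forecaster saw the structures, the bonds that change, the level, the medium and what was asked, and it saw no number of the calculation. The step as drawn is `C/[N:1]=[N+:5](\C)[N-:3]C(=O)C(F)(F)F.C=CC[CH:9]=[CH2:7]>>C=CC[C@H:9]1[N:3](C(=O)C(F)(F)F)[N:5](C)[N:1](C)[CH2:7]1`. As drawn, from left to right, this step is a 1,3-dipolar cycloaddition of an azimine to an alkene. Partner A is `C/[N:1]=[N+:5](\C)[N-:3]C(=O)C(F)(F)F`, which bears N1, N3 and N5, and partner B is `C=CC[CH:9]=[CH2:7]`, which bears C7 and C9.

In partner A, N1 and N5 each carry a methyl group, and N3 carries the trifluoroacetyl group. In partner B, C9 bears the allyl group and C7 is the terminal methylene end of the same double bond. A second double bond stands at the other end of the allyl group and appears unchanged in the product. Two bonds form, N1-C7 and N3-C9, while C7-C9 and N1-N5 each drop to a single bond. The product holds a five-membered ring of N1, N5, N3, C9 and C7.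

The forecaster reasoned that methylated N1 would be the more nucleophilic end of the dipole. It reasoned that the carbonyl of the trifluoroacetyl group would delocalise the lone pair on N3 and make N3 the poorer nucleophile. The forecaster expected C7 to be the more exposed carbon of the alkene, and it thought C9 the less accessible one. On this reasoning N1-C7 should be noticeably shorter than N3-C9 at the transition state. The forecaster judged the azimine a reasonably reactive dipole and the terminal alkene a moderate partner. It expected the penalty of bringing two molecules together to weigh on the free-energy barrier. The forecaster pictured both forming bonds still far from their final lengths and the dipole already bending, and it concluded that the transition state would be central.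

The saddle point in the calculation carries a single imaginary frequency of 335i cm-1. N1-C7 makes up 54% of the stretching of the two forming bonds in the imaginary mode, and N3-C9 makes up 46% of the stretching of the two forming bonds in the imaginary mode. The optimised structure has N1-C7 measuring 2.11 Å at the transition state. The forecast of 2.15 Å for N1-C7 was 0.04 Å too long, which counts as a hit. Then comes N3-C9 measuring 2.18 Å. The forecast of 2.40 Å for N3-C9 was 0.22 Å too long. The finished ring has N1-C7 measuring 1.46 Å at the product end of the path and N3-C9 measuring 1.48 Å.

Bond orders are Wiberg bond orders in the IAO basis and charges are IAO charges, at B3LYP-D3(BJ)/def2-SVP. The next matter is how far the bonds have changed. The forming bonds show N1-C7 with a bond order of 0.40 at the transition state and N3-C9 with a bond order of 0.32. The bonds already present in the partners stand as N1-N5 with a bond order of 1.32, N5-N3 with a bond order of 1.19 and C7-C9 with a bond order of 1.51. Along the path the bonds change in one stage. N1-C7 stands at 40% of its change in bond order at the transition state, and N3-C9 stands at 34% of its change in bond order. On average the two forming bonds stand at 37% of their change in bond order. The blind forecast that the transition state would be central does not hold: this is an early transition state.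

Between the partners, partner A has taken up 0.09 e of charge at the transition state, and partner B has given up 0.09 e of charge at the transition state. Turning to the frontier orbitals, the gap from the HOMO of partner A to the LUMO of partner B at B3LYP-D3(BJ)/def2-SVP, 7.0 eV, is larger than the gap from the HOMO of partner B to the LUMO of partner A at B3LYP-D3(BJ)/def2-SVP, 4.8 eV.

For the energies, what follows is free energy (low modes after Grimme, 1 M) at ωB97M-V/def2-TZVP on geometries from B3LYP-D3(BJ)/def2-SVP in the gas phase wherever nothing else is named, with each barrier counted from the separated molecules. The cost of reaching the saddle point has two parts, distortion and interaction. The 12.9 kcal/mol of electronic energy to distort partner A, the 8.3 kcal/mol of electronic energy to distort partner B and the electronic interaction energy of -16.5 kcal/mol between them add up to the barrier of 4.7 kcal/mol in electronic energy above the separated molecules at B3LYP-D3(BJ)/def2-SVP in the gas phase. For the whole step the calculation gives a -28.3 kcal/mol reaction energy in free energy (low modes after Grimme, 1 M) between the separate, relaxed molecules of the two sides at ωB97M-V/def2-TZVP//B3LYP-D3(BJ)/def2-SVP in the gas phase. The barrier itself remains. Keeping the structures of the saddle point and of the minima on both sides as B3LYP-D3(BJ)/def2-SVP gave them, the barrier in free energy (low modes after Grimme, 1 M) above the separated molecules in the gas phase is 18.0 kcal/mol at B3LYP-D3(BJ)/def2-SVP, 26.6 kcal/mol at M06-2X/def2-TZVP, 24.1 kcal/mol at ωB97X-D/6-311+G(d,p), 20.9 kcal/mol at ωB97X-D/def2-SVP and 25.2 kcal/mol at ωB97M-V/def2-TZVP. The blind forecast of 23.0 kcal/mol for the barrier in free energy (low modes after Grimme, 1 M) above the separated molecules at ωB97M-V/def2-TZVP//B3LYP-D3(BJ)/def2-SVP in the gas phase was 2.2 kcal/mol too low.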